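`CCC[C:4]#[N+:9][S-:2].c1cncc([C:6]#[CH:7])c1`

Reading the drawing, starting with the groups at the reacting atoms: one reactant has a propyl chain on C4, the other has a pyridine ring on C6, and C7, at the end of the alkyne, carries a hydrogen. The step as drawn: `CCC[C:4]#[N+:9][S-:2].c1cncc([C:6]#[CH:7])c1>>CCC[c:4]1[n:9][s:2][cH:7][c:6]1-c1cccnc1`. As drawn, from left to right, this step is a 1,3-dipolar cycloaddition of a nitrile sulfide to an alkyne.

Two molecules stand on the left. One is an open chain ending in C4, N9 and S2, with a formal plus charge on N9 and a formal minus charge on S2. The other is a pyridine bearing a terminal triple bond between C6 and C7. One neutral molecule stands on the right, with no formal charges: a five-membered ring of three carbons, one nitrogen and one sulfur, with the propyl chain and the pyridine ring as its substituents. Two new bonds appear on the product side: C4-C6 joins the two carbons that bear those groups, and S2-C7 joins the sulfur to the hydrogen-bearing end of the alkyne. No bond is gone outright as drawn. C4-N9 is triple on the left and double in the product, written with alternating single and double ring bonds. C6-C7 is likewise triple on the left and double in the product.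

A reaction energy here is the product side's energy less the reactant side's, taken between the separate, relaxed molecules of the two sides; throughout this class two molecules become one; a single level serves throughout, B3LYP-D3(BJ)/def2-SVP in the gas phase, for geometries and harmonic frequencies too; each species counts as an ideal gas at 1 atm, 298.15 K. For this step the calculation gives a reaction energy of -78.8 kcal/mol in electronic energy and of -60.7 kcal/mol in free energy: its correction is +18.1 kcal/mol. The entropy term alone comes to +15.1 kcal/mol: the product is one molecule where two moved and turned freely, and that motion is now vibration; the remaining +3.0 kcal/mol of the correction comes from zero-point energy and thermal enthalpy. Over 22,021 computed steps of every class in which two molecules become one (up to 28 non-hydrogen atoms), the corrections centre on a median of +18.1 kcal/mol, with four in five between +16.1 kcal/mol and +19.7 kcal/mol; so a step of no known class is estimated by its electronic reaction energy plus 18.1 kcal/mol, with 2.0 kcal/mol as the margin. The margin is too narrow for some kinds of joining, though, whose correction is only about 15 kcal/mol. Among 396 counted steps of this class the median correction is +17.4 kcal/mol; +15.9 kcal/mol to +19.4 kcal/mol holds four in five; the step told here stands inside that range. The reaction energy in free energy of a further step of this class is estimated by its electronic reaction energy plus 17.4 kcal/mol, the margin being 2.0 kcal/mol, that range's farthest reach from its median; both margins are on the correction between the two kinds of energy, neither on the level's own error. On this step the rule by the count of molecules gives -60.7 kcal/mol, which is the computed value to the tenth. With the class known, -78.8 kcal/mol plus 17.4 kcal/mol comes to -61.4 kcal/mol, which leaves 0.7 kcal/mol to the computed -60.7 kcal/mol, inside the class's margin of 2.0 kcal/mol; of the two the rule by the count of molecules lands nearer.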